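`C[CH2:7][CH2:1][N:5]1C[CH2:2]1`

Notes on a propyl aziridine. On the nitrogen N5 sits a propyl group, attached through its methylene C1. Next along that chain comes the methylene C7, which carries the terminal methyl group. N5 is also a member of a three-membered ring, and the other two ring atoms are an unlabelled methylene and C2. C2 is a ring methylene as well, bearing H2 and one other hydrogen. N5 holds three single bonds in the reactant: one to C1, one to C2 and one to the unlabelled ring carbon. The reactant carries no formal charges.

The reaction as drawn: `C[CH2:7][CH2:1][N:5]1C[CH2:2]1>>C1[N+:5]([CH2-:1])=[CH:2]1.C[CH3:7]`.

A class means here the same pattern of bonds that form, break or change their order, between the same elements; its members are steps of two public data sets, computed anew.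

One molecule stands on the left and two on the right. C7-C1 breaks, which splits the propyl chain between its two methylene carbons. C2-H2 breaks, which takes a hydrogen off the ring. C7-H2 forms, and this is the one new bond drawn to a reacting hydrogen. C7 and C2 are not bonded to each other in the reactant: C1 and N5 stand between them. Two carbons of the chain, C7 and the methyl group, leave with H2 as ethane, `CC`. The other product, `[CH2-:1][N+:5]1=[CH:2]C1`, keeps the three-membered ring, now drawn with a carbon-nitrogen double bond inside it. In that product N5 bears a positive formal charge, C2 bears a single hydrogen, and C1 is a methylene with a negative formal charge and N5 as its only heavy neighbour.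

Electronic energies in the gas phase, barriers from the minimum at the reactant end of the path; both levels on geometries from B3LYP-D3(BJ)/def2-SVP.

This step's barrier reads 96.2 kcal/mol at M06-2X/def2-TZVP and 96.7 kcal/mol at ωB97M-V/def2-TZVP, a move by +0.5 kcal/mol.

Of its class 79 steps are computed alike: for them that move has a median of +0.4 kcal/mol, and eight of ten lie between -0.1 kcal/mol and +0.8 kcal/mol: this step lies inside that span.

Between M06-2X/def2-TZVP and ωB97M-V/def2-TZVP the class's median move is small, +0.4 kcal/mol: on a next step of this class computed alike it is the allowance that counts: 0.5 kcal/mol around the barrier at M06-2X/def2-TZVP with the median added, as in eight of ten or more of these steps.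

On this step itself 96.2 kcal/mol with the median added gives 96.6 kcal/mol, 0.1 kcal/mol from the 96.7 kcal/mol at ωB97M-V/def2-TZVP: within that allowance; taken as it is, the barrier at M06-2X/def2-TZVP misses that at ωB97M-V/def2-TZVP by 0.5 kcal/mol; this step is itself among the 79 steps counted.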